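Groups on the drawing, reaction as written: `FC(F)(F)O/[CH:7]=[CH:4]\[O:2][CH2:8][CH:3]=[CH2:5]>>FC(F)(F)O[C@@H:7]([CH2:5][CH:3]=[CH2:8])[CH:4]=[O:2]`. C7 carries the trifluoromethoxy group and one hydrogen and is double-bonded to C4. C4 carries one hydrogen and O2, and the two oxygens on C7 and C4 stand on the same side of that double bond. O2 is an ether oxygen whose other neighbour is C8, the methylene of an allyl group. C8 is bonded to C3, and C3 is double-bonded to the terminal methylene C5.

Written out, that is a chain of six atoms, C7, C4, O2, C8, C3, C5, with a double bond at each end and the bond between O2 and C8 in the middle. What has to change? Go through the right-hand side. C7 has C5 as a new neighbour, so C7-C5 forms and the two ends of the chain join. O2 no longer holds C8, so O2-C8 breaks. C4 is now an aldehyde carbon: C4-O2 rises to a double bond and C7-C4 drops to a single bond. In the allyl part, C8-C3 rises to a double bond and C3-C5 drops to a single bond. C8 is now the terminal methylene, and C5 is the methylene attached to C7. The allyl group has gone from O2 to C7 and is joined through the end that was not on oxygen. No hydrogen changes place. At the saddle point the reacting atoms form a ring of six atoms, in a boat shape. How high is that saddle point?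

Energies are electronic, at B3LYP-D3(BJ)/def2-SVP; the barrier is counted from the minimum at the reactant end of the path; each number in a solvent rests on single points at the gas-phase geometries and is set against the gas phase; 0.5 kcal/mol or less counts as about the same. For this rearrangement the calculation finds a barrier of 30.5 kcal/mol in the gas phase. The two double bonds of the chain stand at C7-C4 and C3-C5 in the reactant as drawn. The conductor-like model lowers the barrier by 1.7 kcal/mol in acetonitrile and lowers it by 0.9 kcal/mol in toluene. SMD lowers the barrier by 1.7 kcal/mol in acetonitrile and lowers it by 1.1 kcal/mol in toluene. Which of the two continuum models is used, the conductor-like one or SMD, moves the barrier by no more than 0.5 kcal/mol for either solvent. In the product as drawn, C7 holds the hydrogen, the trifluoromethoxy group, the aldehyde group and the allyl group. Charges are IAO charges. The labelled atoms are C7, C4, O2, C8, C3 and C5 of the chain as drawn, and at them C7-C5 forms, O2-C8 breaks, C4-O2 rises to a double bond, C8-C3 rises to a double bond, C7-C4 drops to a single bond and C3-C5 drops to a single bond. At the transition state the labelled atoms bear 0.17 e more charge, signs aside, than at the reactant end of the path. In every 100 steps computed alike whose labelled atoms bear over 0.10 e more charge, signs aside, at the transition state, acetonitrile in the conductor-like model lowers the barrier in 71, raises it in 9 and leaves it about the same in 20: this step belongs to the 71 with the lower barrier; in SMD acetonitrile lowers this step's barrier.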